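The nitrone `[CH2:5]=[N+:4]([O-:6])C1CC1` carries a cyclopropyl group on N4 alongside O6, and its carbon C5 bears two hydrogens. Its partner is one of two terminal alkynes, `[CH:1]#[C:9]CC(=O)N(C)C` or `[CH:1]#[C:9]COCC`, and in each a methylene stands on the internal carbon C9 while the terminal carbon C1 bears hydrogen. For the dimethylcarbamoyl member the reaction as drawn is `C1CC1[N+:4](=[CH2:5])[O-:6].CN(C)C(=O)C[C:9]#[CH:1]>>CN(C)C(=O)C[C:9]1=[CH:1][O:6][N:4](C2CC2)[CH2:5]1`. Two bonds form, C5-C9 and O6-C1, while C5-N4 drops to a single bond and C1-C9 drops from a triple to a double bond. The product ring holds five atoms: O6, N4, C5, C9 and C1. The one change is the group on the methylene, dimethylcarbamoyl in one member and ethoxy in the other. It stands on no atom that gains a bond, one carbon removed from C9.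

The forecaster reasoned that neither group would be conjugated with the alkyne. It reasoned that each would act by induction through the methylene and by contact through space with the approaching nitrone. The forecaster judged that the amide would offer a more polar surface for such contact than the ethoxy group. Those contacts were expected to outweigh any small inductive advantage of the ether. The forecaster expected the dimethylcarbamoyl member to have the lower barrier, and it guessed a size for the gap.

Here the level is ωB97M-V/def2-TZVP//B3LYP-D3(BJ)/def2-SVP in the gas phase, energies are told in electronic energy and a barrier is measured from the separated molecules, save where something else is named. On the direction, the blind forecast that the dimethylcarbamoyl member would have the lower barrier holds: the barrier in electronic energy above the separated molecules at ωB97M-V/def2-TZVP//B3LYP-D3(BJ)/def2-SVP in the gas phase for the ethoxy member, 14.6 kcal/mol, is higher than that for the dimethylcarbamoyl member, 13.0 kcal/mol. The blind forecast of 1.2 kcal/mol for the gap by which the dimethylcarbamoyl member would lie below the other, both barriers taken in electronic energy above the separated molecules at ωB97M-V/def2-TZVP//B3LYP-D3(BJ)/def2-SVP in the gas phase, came out 0.4 kcal/mol too small, which counts as a hit. In the calculation, the barrier in electronic energy above the separated molecules at ωB97M-V/def2-TZVP//B3LYP-D3(BJ)/def2-SVP in the gas phase of the ethoxy member lies 1.6 kcal/mol above that of the dimethylcarbamoyl member.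

What do the two transition states look like? Bond orders are Wiberg bond orders in the IAO basis, at B3LYP-D3(BJ)/def2-SVP. Each member has its own saddle point, and the transition state is early in both members. The changed group is tied to C9 through one methylene. Of the two forming bonds, C5-C9 is the one to ask about next, then O6-C1. The two members are about the same in the C5-C9 distance, the O6-C1 distance, the mean share of their change in bond order that the two forming bonds have made and the synchronicity, all at the transition state. Within the amide-bearing case, at the transition state of the dimethylcarbamoyl member, C5-C9 and O6-C1 are about equally far along.

At the product end of the step, the reaction energy in electronic energy between the separate, relaxed molecules of the two sides at ωB97M-V/def2-TZVP//B3LYP-D3(BJ)/def2-SVP in the gas phase for the dimethylcarbamoyl member, -51.1 kcal/mol, and that for the ethoxy member, -51.0 kcal/mol, are about the same. For the method that supplied the geometries, the barrier in electronic energy above the separated molecules at B3LYP-D3(BJ)/def2-SVP in the gas phase for the dimethylcarbamoyl member, 7.7 kcal/mol, is lower than that for the ethoxy member, 9.6 kcal/mol.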